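Student: Which bonds change when this open chain closes into a product with two rings?

Tutor: Start with the groups on the reacting atoms, in the reaction as drawn: `CO[C:4](CCC/[CH:9]=[CH:2]/[CH:5]=[CH2:6])=[CH2:1]>>CO[C@:4]12CCC[C@@H:9]1[CH:2]=[CH:5][CH2:6][CH2:1]2`. The step drawn here, read from left to right, is an intramolecular Diels-Alder reaction. The left side is one molecule, an open chain. At one of its ends, C4 carries the methoxy group and is double-bonded to C1, a methylene end. At the other end, C9 carries one hydrogen and is double-bonded to C2; C2 is single-bonded to C5, and C5 is double-bonded to C6, a second methylene end. Three methylene groups link C4 to C9 along the chain. The right side is also one molecule, with two carbocycles fused at a shared bond, a six-membered ring and a five-membered ring. Two bonds are new on this side. C6-C1 forms and closes the six-membered ring, which holds C1, C4, C9, C2, C5 and C6. C9-C4 forms, closes the five-membered ring with the three methylene groups, and is the bond shared by both rings. C1-C4 drops to a single bond, C6-C5 drops to a single bond, C2-C9 drops to a single bond, and C5-C2 rises to a double bond. In the product, C4 and C9 are the two ring-fusion carbons, with the methoxy group on C4 and a hydrogen on C9, and both are drawn as stereocentres.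

The geometries, the harmonic frequencies and the energies all come from one level, B3LYP-D3(BJ)/def2-SVP in the gas phase; in this class one molecule becomes another; a reaction energy here is the product side's energy less the reactant side's, taken between the reactant and the product, each at its lowest located minimum; each species counts as an ideal gas at 1 atm, 298.15 K. The correction of this step is +6.6 kcal/mol: its reaction energy is -24.4 kcal/mol in electronic energy and -17.8 kcal/mol in free energy. The correction splits into +1.7 kcal/mol from zero-point energy and thermal enthalpy and +4.9 kcal/mol from the entropy term. Taking every class together, over 14,077 computed steps in which one molecule becomes another, none larger than 26 non-hydrogen atoms, the median correction is 0.0 kcal/mol, four in five from -1.7 kcal/mol to +2.8 kcal/mol; so a step of no known class is estimated by its electronic reaction energy unchanged, with 2.8 kcal/mol as the margin. Set apart as this class, 360 counted steps show a median correction of +7.5 kcal/mol, with +6.3 kcal/mol to +9.1 kcal/mol for four in five; the step told here stands inside that range. Knowing the class sharpens the estimate: add 7.5 kcal/mol to the electronic reaction energy of a further step to reach the one in free energy, margin 1.6 kcal/mol (how far that range reaches from its median); both margins are on the correction between the two kinds of energy, neither on the level's own error. Worked on this step, the rule by the count of molecules keeps -24.4 kcal/mol; computed: -17.8 kcal/mol; 6.6 kcal/mol apart, outside the count's margin of 2.8 kcal/mol. With the class known, -24.4 kcal/mol plus 7.5 kcal/mol comes to -16.9 kcal/mol, which leaves 0.9 kcal/mol to the computed -17.8 kcal/mol, inside the class's margin of 1.6 kcal/mol; here the class's rule comes nearer.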